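Let us put the step on the board, `C1CC12[CH:4]=[CH:3][CH:9]=[CH:1]2.COCC[CH:8]=[O:6]>>COCC[C@H:8]1[C@H:4]2C3(CC3)[C@H:1]([CH:9]=[CH:3]2)[O:6]1`, and begin with the bonds. Two bonds form, C4-C8 and C1-O6. C4 and C1 are the two ring carbons joined to the spiro carbon of `[CH:3]1=[CH:4]C2([CH:1]=[CH:9]1)CC2`, and C8 and O6 are the two ends of the aldehyde group of `COCC[CH:8]=[O:6]`. C8-O6 drops to a single bond. C4-C3 and C9-C1 each drop to a single bond, and C3-C9 rises to a double bond. The chain with its methoxy group stands on C8 on both sides of the arrow. In `COCC[C@@H:8]1[O:6][C@H:1]2[CH:9]=[CH:3][C@@H:4]1C21CC1` the cyclopropane ring still stands on the carbon that links C4 and C1.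

The step drawn here, read from left to right, is a hetero-Diels-Alder reaction of a diene with a heterodienophile.

We take the saddle point and the minima on both sides as optimised at B3LYP-D3(BJ)/def2-SVP. At the saddle point the reacting atoms form a ring of six atoms, and its shape is exo. Every other level we write up is a single point on those same structures. So we keep the structures and change the level. How high is the barrier, and how far does that number differ from one level to the next? How far does the reaction energy differ?

Here the level is B3LYP-D3(BJ)/def2-SVP in the gas phase, energies are told in electronic energy and a barrier is measured from the separated molecules, save where something else is named.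

We take the shifts one level at a time. First on our list, from B3LYP-D3(BJ)/def2-SVP to M06-2X/6-311+G(d,p)//B3LYP-D3(BJ)/def2-SVP the barrier, counted from the separated molecules, rises by 3.8 kcal/mol; both barriers are in electronic energy in the gas phase. Next on the list, from B3LYP-D3(BJ)/def2-SVP to PBE0-D3(BJ)/def2-TZVP//B3LYP-D3(BJ)/def2-SVP the barrier, counted from the separated molecules, moves by 0.4 kcal/mol: the two values count as about the same; both barriers are in electronic energy in the gas phase. Third, from B3LYP-D3(BJ)/def2-SVP to ωB97M-V/def2-TZVP//B3LYP-D3(BJ)/def2-SVP the barrier, counted from the separated molecules, rises by 3.1 kcal/mol; both barriers are in electronic energy in the gas phase. Two levels remain that share a name and differ in basis set, and we take them in turn. For the first of the pair, from B3LYP-D3(BJ)/def2-SVP to ωB97X-D/def2-SVP//B3LYP-D3(BJ)/def2-SVP the barrier, counted from the separated molecules, rises by 2.2 kcal/mol; both barriers are in electronic energy in the gas phase. For the second, from B3LYP-D3(BJ)/def2-SVP to ωB97X-D/def2-TZVP//B3LYP-D3(BJ)/def2-SVP the barrier, counted from the separated molecules, rises by 5.1 kcal/mol; both barriers are in electronic energy in the gas phase.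

With the shifts on the board, what are the barriers themselves? In the calculation, level after level on the same structures (the saddle point and the minima on both sides, from B3LYP-D3(BJ)/def2-SVP), the barrier in electronic energy above the separated molecules in the gas phase reads 23.2 kcal/mol at B3LYP-D3(BJ)/def2-SVP, 27.0 kcal/mol at M06-2X/6-311+G(d,p), 22.8 kcal/mol at PBE0-D3(BJ)/def2-TZVP, 26.3 kcal/mol at ωB97M-V/def2-TZVP, 25.4 kcal/mol at ωB97X-D/def2-SVP and 28.3 kcal/mol at ωB97X-D/def2-TZVP.

Now the far end of the path, in the same order of levels. Where does the product stand against the two starting molecules? We begin at the level of the geometry, with a reaction energy that comes to -4.9 kcal/mol between the separate, relaxed molecules of the two sides, in electronic energy at B3LYP-D3(BJ)/def2-SVP in the gas phase. The list goes on with a reaction energy that comes to -6.4 kcal/mol between the separate, relaxed molecules of the two sides, in electronic energy at M06-2X/6-311+G(d,p)//B3LYP-D3(BJ)/def2-SVP in the gas phase. Then comes a reaction energy that comes to -8.3 kcal/mol between the separate, relaxed molecules of the two sides, in electronic energy at PBE0-D3(BJ)/def2-TZVP//B3LYP-D3(BJ)/def2-SVP in the gas phase. After that we write down a reaction energy that comes to -7.5 kcal/mol between the separate, relaxed molecules of the two sides, in electronic energy at ωB97M-V/def2-TZVP//B3LYP-D3(BJ)/def2-SVP in the gas phase. Of the pair that shares a name, one has a reaction energy that comes to -10.2 kcal/mol between the separate, relaxed molecules of the two sides, in electronic energy at ωB97X-D/def2-SVP//B3LYP-D3(BJ)/def2-SVP in the gas phase, and the other has a reaction energy that comes to -4.5 kcal/mol between the separate, relaxed molecules of the two sides, in electronic energy at ωB97X-D/def2-TZVP//B3LYP-D3(BJ)/def2-SVP in the gas phase.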